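Which bonds change in this reaction, and how much does its barrier depend on the calculation?

Start with the drawing: `C[N-:9][N+:2]#[C:8]c1ccccc1.C[C:1]#[C:5]C=O>>C[n:9]1[n:2][c:8](-c2ccccc2)[c:1](C)[c:5]1C=O`. As drawn, from left to right, this step is a 1,3-dipolar cycloaddition of a nitrile imine to an alkyne. In `C[N-:9][N+:2]#[C:8]c1ccccc1` the three labelled atoms form a chain from N9 through N2 to C8. N9 carries the negative formal charge and a methyl group, N2 carries the positive formal charge, and C8 carries a phenyl ring and is joined to N2 by a triple bond. In `C[C:1]#[C:5]C=O` the triple bond lies between C1 and C5. C1 carries a methyl group, and C5 carries a formyl group, whose carbon is bonded directly to this reacting atom.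

Two bonds form. C8-C1 joins the phenyl-bearing carbon of the nitrile imine to the methyl-bearing alkyne carbon, and N9-C5 joins the methyl-bearing nitrogen to the formyl-bearing alkyne carbon. C8-N2 is drawn triple on the left and is a bond of the ring on the right, and C1-C5 likewise.

The product `C[c:1]1[c:8](-c2ccccc2)[n:2][n:9](C)[c:5]1C=O` is a neutral pyrazole with a new five-membered ring. The formal charges on N9 and N2 are gone. N9 now has the methyl group, N2 and C5 as its three neighbours, C5 has N9, C1 and the formyl carbon, and C8 has N2, C1 and the phenyl ring.

On geometries from B3LYP-D3(BJ)/def2-SVP throughout: electronic energies in the gas phase, with barriers from the complex of the two partners. 9.4 kcal/mol at B3LYP-D3(BJ)/def2-SVP, 9.0 kcal/mol at B3LYP-D3(BJ)/def2-TZVP: this step's barrier moves by -0.4 kcal/mol between the two. In its class 121 steps are computed alike, median move +0.8 kcal/mol; eight of ten moves range from 0.0 kcal/mol to +1.2 kcal/mol: this step lies under the lower end of that span. On a next step computed alike the B3LYP-D3(BJ)/def2-SVP barrier and the class's median together estimate the barrier that B3LYP-D3(BJ)/def2-TZVP would give, allowance 0.8 kcal/mol: for eight of ten or more of the counted steps the allowance was enough. Before anything is added, this step's two barriers stand 0.4 kcal/mol apart; the sum with the median is 10.2 kcal/mol, 1.2 kcal/mol the distance left: outside the allowance; here the barrier at B3LYP-D3(BJ)/def2-SVP taken as it is lies nearer than the sum. This step belongs to the 121 steps counted.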